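Notes to self on what sits where: in `C/[N:2]=[CH:7]/[CH:9]=[CH:6]\[O:5][C:8](=O)c1cccc(Cl)c1` the carbonyl carbon C8 is bonded to O5 and carries a 3-chlorophenyl group, and N2 carries a methyl group. A chain links the two ends: N2 is double-bonded to C7, then come C9 and C6, with a double bond between them, and C6 is bonded to O5. The other member, `C/[N:2]=[CH:7]/[CH:9]=[CH:6]\[O:5][C:8](=O)C[Si](C)(C)C`, has the same chain, with a (trimethylsilyl)methyl group on C8. The one change therefore sits on C8, an atom that gains one bond and gives up another: N2-C8 forms and O5-C8 breaks. The product of the 3-chlorophenyl member is `C[N:2](/[CH:7]=[CH:9]\[CH:6]=[O:5])[C:8](=O)c1cccc(Cl)c1`. Along the chain, C7-C9 rises to a double bond, C6-O5 rises to a double bond, N2-C7 drops to a single bond and C9-C6 drops to a single bond.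

The forecaster reasoned that attack at C8 would force the carbonyl out of conjugation with the aryl ring. A saturated carbon on C8 would have no such conjugation to give up. The forecaster argued that the meta chlorine would make C8 somewhat more electrophilic, but that this would pay back only part of the penalty. The forecaster concluded that the (trimethylsilyl)methyl member would have the lower barrier, and it guessed a size for the gap.

The level is ωB97M-V/def2-TZVP//B3LYP-D3(BJ)/def2-SVP in the gas phase and the energies are given in electronic energy, unless something else is named; a barrier is counted from the reactant at its lowest located minimum. On the ordering of the two members, the blind forecast that the (trimethylsilyl)methyl member would have the lower barrier does not hold: the barrier in electronic energy above the reactant at its lowest located minimum at ωB97M-V/def2-TZVP//B3LYP-D3(BJ)/def2-SVP in the gas phase for the (trimethylsilyl)methyl member, 16.7 kcal/mol, is higher than that for the 3-chlorophenyl member, 13.7 kcal/mol. As for the size of the gap, the blind forecast of 2.0 kcal/mol for the gap by which the (trimethylsilyl)methyl member would lie below the other, both barriers taken in electronic energy above the reactant at its lowest located minimum at ωB97M-V/def2-TZVP//B3LYP-D3(BJ)/def2-SVP in the gas phase, came out 5.0 kcal/mol too large. Set side by side, the barrier in electronic energy above the reactant at its lowest located minimum at ωB97M-V/def2-TZVP//B3LYP-D3(BJ)/def2-SVP in the gas phase of the 3-chlorophenyl member lies 3.0 kcal/mol below that of the (trimethylsilyl)methyl member.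

Now the two transition states. By bond order is meant the Wiberg bond order in the IAO basis, by charge the IAO charge, at B3LYP-D3(BJ)/def2-SVP. The bonds to ask about are the two at C8, N2-C8 and O5-C8, then the charges on the atoms they join. The transition state is early in both members. At C8 and its two neighbours, the two members are about the same in the share of its change in bond order that N2-C8 has made, the share of its change in bond order that O5-C8 has made, the charge on N2, the charge on O5 and the charge on C8, all at the transition state.

Where the step ends, the reaction energy in electronic energy between the separate, relaxed molecules of the two sides at ωB97M-V/def2-TZVP//B3LYP-D3(BJ)/def2-SVP in the gas phase for the (trimethylsilyl)methyl member, -3.3 kcal/mol, and that for the 3-chlorophenyl member, -3.5 kcal/mol, are about the same. The geometry optimisation has its own pair of barriers: the barrier in electronic energy above the reactant at its lowest located minimum at B3LYP-D3(BJ)/def2-SVP in the gas phase for the 3-chlorophenyl member, 12.1 kcal/mol, is lower than that for the (trimethylsilyl)methyl member, 13.7 kcal/mol.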